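Which of the two hydrogen shifts open to the triene `CO/C=C/C=C\C=C(/C)Cl`, the one-seven shift or the one-five shift, has the lower barrier, and by how much?

With its atoms labelled, the molecule is `CO/[CH:11]=[CH:5]/[CH:6]=[CH:3]\[CH:2]=[C:8](\Cl)[CH3:1]`. The chlorine sits on C8, and C8 also carries the methyl carbon C1, which holds the migrating hydrogen H1. The methoxy group sits on C11, at the far end of the chain. Between these two ends the chain runs through C8, C2, C3, C6, C5 and C11, with double bonds C8-C2, C3-C6 and C5-C11 and with single bonds C2-C3 and C6-C5. The C3-C6 double bond is drawn cis. C2, C3, C6 and C5 each carry one hydrogen and no other group.

Both paths take H1 off C1, and the H1-C1 bond breaks in each of them. They part at the carbon that receives H1. One path is the one-seven shift to the ZZ-triene, `CO/[CH:11]=[CH:5]/[CH:6]=[CH:3]\[CH:2]=[C:8](\Cl)[CH3:1]>>CO[CH2:11]/[CH:5]=[CH:6]\[CH:3]=[CH:2]/[C:8](Cl)=[CH2:1]`. Here H1-C11 forms, at the carbon that bears the methoxy group. C1-C8, C2-C3 and C6-C5 each rise to a double bond, and C8-C2, C3-C6 and C5-C11 each drop to a single bond. The other path is the one-five shift to the EZ-triene, `CO/C=C/[CH:6]=[CH:3]\[CH:2]=[C:8](\Cl)[CH3:1]>>CO/C=C/[CH2:6]/[CH:3]=[CH:2]\[C:8](Cl)=[CH2:1]`. Here H1-C6 forms, at a carbon inside the chain. C1-C8 and C2-C3 each rise to a double bond, and C8-C2 and C3-C6 each drop to a single bond. The double bond next to the methoxy group stays as drawn.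

What should the structures alone lead one to anticipate? The forecaster reasoned that the one-seven shift would need a helical chain with its middle double bond cis, and that the chain as drawn would offer this. The forecaster argued that hydrogen transfers of this family would get easier as the cyclic array grows. The forecaster reasoned that the array of the one-seven shift would let the carbon-hydrogen-carbon axis lie nearly linear. The forecaster reasoned that the array of the one-five shift would force a bent transfer. The forecaster reasoned that the methoxy group on the accepting carbon C11 would stabilise the electron-poor character developing there. The forecaster judged that the chlorine would not discriminate between the paths. The forecaster expected that the one-seven shift would have the clearly lower barrier, and it guessed a figure for the gap between them.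

Barriers are counted from the reactant at its lowest located minimum; unless something else is named they are given in electronic energy, in the gas phase, at ωB97M-V/def2-TZVP//B3LYP-D3(BJ)/def2-SVP. On the ordering of the two barriers, the blind forecast that the one-seven hydrogen shift to ZZ-triene path would have the lower barrier holds: the barrier in electronic energy above the reactant at its lowest located minimum at ωB97M-V/def2-TZVP//B3LYP-D3(BJ)/def2-SVP in the gas phase on the one-seven hydrogen shift to ZZ-triene path, 34.5 kcal/mol, is lower than that on the one-five hydrogen shift to EZ-triene path, 45.9 kcal/mol. As for the size of the separation, the blind forecast of 6.0 kcal/mol for the gap by which the one-seven hydrogen shift to ZZ-triene path would lie below the other, both barriers taken in electronic energy above the reactant at its lowest located minimum at ωB97M-V/def2-TZVP//B3LYP-D3(BJ)/def2-SVP in the gas phase, came out 5.4 kcal/mol too small. In answer to the question, the barrier in electronic energy above the reactant at its lowest located minimum at ωB97M-V/def2-TZVP//B3LYP-D3(BJ)/def2-SVP in the gas phase of the one-seven hydrogen shift to ZZ-triene path lies 11.4 kcal/mol below that of the one-five hydrogen shift to EZ-triene path, and the one-seven hydrogen shift to ZZ-triene path is favoured over the one-five hydrogen shift to EZ-triene path, of the paths computed.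

The one-seven path ends in `[CH2:1]=[C:8](Cl)/[CH:2]=[CH:3]\[CH:6]=[CH:5]/[CH2:11]OC`, where C11 is now a methylene carbon bearing the methoxy group. The one-five path ends in `[CH2:1]=[C:8](Cl)/[CH:2]=[CH:3]\[CH2:6]/C=C/OC`, where C6 is now a methylene carbon inside the chain. For these two products, the reaction energy in electronic energy between the separate, relaxed molecules of the two sides at ωB97M-V/def2-TZVP//B3LYP-D3(BJ)/def2-SVP in the gas phase on the one-five hydrogen shift to EZ-triene path, 10.7 kcal/mol, is lower than that on the one-seven hydrogen shift to ZZ-triene path, 14.0 kcal/mol.

Next come the transition states, where H1 stands between C1 and the carbon that receives it. The bond orders are of Wiberg's kind, in the IAO basis, at B3LYP-D3(BJ)/def2-SVP. For the shift to C11, H1-C11 at the transition state of the one-seven hydrogen shift to ZZ-triene path, 1.34 Å, is shorter than H1-C1, 1.41 Å, and H1-C1 and H1-C11 are about equally far along at the transition state of the one-seven hydrogen shift to ZZ-triene path. For the shift to C6, H1-C6 at the transition state of the one-five hydrogen shift to EZ-triene path, 1.45 Å, and H1-C1, 1.44 Å, are about the same, and at the transition state of the one-five hydrogen shift to EZ-triene path, H1-C1 and H1-C6 are about equally far along. On the position of the saddle points along the two paths, the transition state is central in both paths. Set side by side, the two paths are about the same in the H1-C1 distance, the mean share of their change in bond order that the two forming and breaking bonds have made and the synchronicity, all at the transition state.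

A difference remains in the drawn structures: H1 arrives at C11, which bears the methoxy group, on one path and at C6, which bears only carbon and hydrogen, on the other. For a second reading of the two barriers, the barrier in electronic energy above the reactant at its lowest located minimum at B3LYP-D3(BJ)/def2-SVP in the gas phase on the one-seven hydrogen shift to ZZ-triene path, 29.4 kcal/mol, is lower than that on the one-five hydrogen shift to EZ-triene path, 44.5 kcal/mol.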